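`O=[S:6]1(=O)[CH2:8][CH:4]=[CH:7][C@@H:5]1c1cccc(F)c1`

C8-S6, C5-S6, C8-C4, C7-C5 and C4-C7 are the five bonds that change in `O=[S:6]1(=O)[CH2:8][CH:4]=[CH:7][C@@H:5]1c1cccc(F)c1>>O=[S:6]=O.Fc1cccc(/[CH:5]=[CH:7]/[CH:4]=[CH2:8])c1`. The step drawn here, read from left to right, is a cheletropic loss of sulfur dioxide from a 3-sulfolene to a diene.

The reactant is a five-membered ring of one sulfur and four carbons, closed in the sequence S6, C8, C4, C7, C5 and back to S6. S6 carries two oxygens, each drawn with a double bond, and its two other bonds run to C8 and C5. C8 is a methylene group with two hydrogens. C4 and C7 bear one hydrogen each, are joined by the one carbon-carbon double bond of the ring, and have no bond to sulfur. C5 is a stereocentre, drawn with a defined configuration, and bears one hydrogen and an aryl group: a phenyl ring with a fluorine at a meta position. Of the two carbons bonded to S6, C5 alone carries a substituent other than hydrogen, so the ring as drawn is unsymmetrical.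

Two bonds break, C8-S6 and C5-S6, and both belong to the same sulfur atom. C8-C4 rises to a double bond, C7-C5 rises to a double bond, and C4-C7 drops to a single bond. No bond to hydrogen changes, no bond within the aryl ring changes, and the fluorine and the two oxygens keep their bonds as drawn.

One molecule gives two. S6 ends as sulfur dioxide, bearing its two oxygens and no carbon. The organic product is an open chain of four carbons with two double bonds: C8 is now a methylene end, and C5 is no longer a stereocentre, its double bond to C7 being drawn with E geometry.

Counted from the reactant at its lowest located minimum; in this class one molecule passes through the saddle point; all at B3LYP-D3(BJ)/def2-SVP, geometries and harmonic frequencies too, as an ideal gas at 298.15 K and 1 atm. The Gibbs free energy of activation is the electronic barrier plus the changes in zero-point energy and thermal enthalpy, plus the entropy term, which is minus the temperature times the change in entropy. This reaction's barrier: 15.7 kcal/mol in electronic energy, 12.8 kcal/mol in free energy; the correction is -2.9 kcal/mol. By itself the entropy term is -1.5 kcal/mol: on one molecule's way to the saddle point, translation and nearly all rotation stay as they were. Four in five of 488 counted reactions of the class show a correction from -3.3 kcal/mol to -1.8 kcal/mol, median -2.6 kcal/mol; here it lies inside that range. Among these reactions a correction of -2.6 kcal/mol brought the electronic barrier to the one in free energy, within a margin of 0.8 kcal/mol, in at least four cases in five. 15.7 kcal/mol less 2.6 kcal/mol leaves 13.1 kcal/mol; computed: 12.8 kcal/mol; the gap, 0.3 kcal/mol, lies inside the margin. On the same geometries the more reliable ωB97M-V/def2-TZVP gives this step an electronic barrier of 29.4 kcal/mol.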